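`COC(=O)[C@:9]12C[C@H](C(F)(F)C(F)(F)F)[C@H:4]([CH:3]=[CH:2]1)[O:7][C:1]2=O`

You begin with C9-C1 and C4-O7 in `COC(=O)[C@:9]12C[C@H](C(F)(F)C(F)(F)F)[C@H:4]([CH:3]=[CH:2]1)[O:7][C:1]2=O>>COC(=O)[C:9]1=[CH:2][CH:3]=[CH:4][C@@H](C(F)(F)C(F)(F)F)C1.O=[C:1]=[O:7]`: which bonds have to be made here, and which have to be broken?

The step drawn here, read from left to right, is a retro-Diels-Alder loss of carbon dioxide from the bicyclic adduct of a 2-pyrone and an alkene.

C9-C1 and C4-O7 both break, and no new bond forms between atoms that were apart. What does the reactant look like? It has two bridgehead atoms, C9 and C4, joined by three bridges of two atoms each: the alkene carbons C2 and C3, the lactone unit of C1 and O7, and a saturated bridge of a methylene carbon and a carbon bearing a pentafluoroethyl group. What sits at the reacting atoms? C9 carries a methyl ester group beside its bonds to C1, C2 and the methylene carbon. C4 carries one hydrogen and is bonded to the carbon with the pentafluoroethyl group. C1 carries a carbonyl oxygen, and C2 and C3 carry one hydrogen each. How do the remaining bonds change? O7-C1 rises to a double bond, and C1 with its two oxygens makes up carbon dioxide. C9-C2 rises to a double bond, C3-C4 rises to a double bond, and C2-C3 drops to a single bond. The other product is the six-membered carbon ring, now with two double bonds.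

Barriers are told in electronic energy, at B3LYP-D3(BJ)/def2-SVP; a barrier is counted from the reactant at its lowest located minimum; a solvent model enters by single points alone, on the geometries optimised in the gas phase.

This step's barrier is 29.7 kcal/mol in the gas phase and 29.1 kcal/mol in a conductor-like polarizable continuum model of toluene: the change of medium shifts the barrier by -0.6 kcal/mol.

Looking at all 400 counted steps of this class, the shift of the barrier has -0.9 kcal/mol as its median and -1.2 kcal/mol to -0.3 kcal/mol as the span of eight in ten; this step belongs to those counted and lies within that span.

If a further step of this class is in question, its barrier in the gas phase less 0.9 kcal/mol stands for the one in the conductor-like model of toluene, in most cases within 0.6 kcal/mol, the farthest that the span runs from its median; the margin is as wide as the shift scatters in the class and says nothing of a model's accuracy; with 0.6 kcal/mol of margin on 0.9 kcal/mol, eight cases of ten share the sign of the shift, while its size runs from -1.2 kcal/mol to -0.3 kcal/mol.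

On the present step 29.7 kcal/mol less 0.9 kcal/mol comes out at 28.8 kcal/mol, while the conductor-like model of toluene gives 29.1 kcal/mol, a distance of 0.3 kcal/mol, inside the margin; had nothing been taken off, 0.6 kcal/mol would lie between the two.

How often such an estimate holds was counted on some computed cases of the class; for further cases it may hold less often.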